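Start with what sits on the reacting atoms as drawn, class: a silicon atom on the nitrogen of an amide, with the carbonyl carbon right next to that nitrogen, in `C[C:7](=[O:1])[N:9](C)[Si:6](C)(C)c1cccnc1>>C/[C:7]([O:1][Si:6](C)(C)c1cccnc1)=[N:9]\C`. The step drawn here, read from left to right, is a 1,3-shift of a silyl group from nitrogen to oxygen.

What does each reacting atom carry in the reactant? C7 is the carbonyl carbon: it bears a methyl group, a double bond to O1 and a single bond to N9. N9 has three neighbours, namely C7, Si6 and a methyl group of its own, each joined by a single bond. O1 has one neighbour, C7. Si6 has four neighbours: N9, two methyl groups and a pyridine ring. And that ring, what does it look like? It has six members, one of them a nitrogen, and one ring carbon stands between that nitrogen and the carbon that bears Si6. The ring nitrogen carries no label, and every bond of the ring is the same on both sides of the arrow. The two methyl groups on Si6 and the methyl groups on C7 and N9 also stay where they are drawn.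

Which bonds change on the way to the product, a silyl imidate? Si6-N9 breaks and Si6-O1 forms, and O1 now bears C7 and Si6. N9-C7 rises to a double bond and C7-O1 drops to a single bond. N9 now bears C7 and its methyl group alone, while Si6 still has four neighbours, with O1 as the new one.

In this class one molecule passes through the saddle point; level, geometries and harmonic frequencies: B3LYP-D3(BJ)/def2-SVP, gas phase; both barriers count from the reactant at its lowest located minimum. Vibrations keep half a quantum each even at absolute zero: the zero-point energy; its change on the way to the saddle point goes into the barrier. 16.9 kcal/mol in electronic energy, 15.9 kcal/mol with zero-point energy: a correction of -1.0 kcal/mol. Over 104 counted reactions of the class: a median of -0.5 kcal/mol, -0.8 kcal/mol to -0.3 kcal/mol for four in five. What to try on a further reaction of the class: take off 0.5 kcal/mol, allow a margin of 0.3 kcal/mol; at least four cases in five stayed inside that. What the median correction gives here, 16.4 kcal/mol, misses the computed 15.9 kcal/mol by 0.5 kcal/mol: outside the margin.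

How often such an estimate holds was counted on some computed cases of the class; for further cases it may hold less often.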